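Look at what sits on the reacting atoms in `CO[C:2](C)=[C:7]=O.FC(F)C[CH:5]=[O:3]>>CO[C@@:2]1(C)[C:7](=O)[O:3][C@H:5]1CC(F)F`. As drawn, from left to right, this step is a [2+2] cycloaddition of a ketene with a carbonyl compound to a beta-lactone.

Start with the ketene, `CO[C:2](C)=[C:7]=O`. Its C2 carries a methoxy group, attached through oxygen, and a methyl group, and a double bond joins it to C7. C7 carries a second double bond, to a terminal oxygen, and has no substituent of its own. And the partner? It is the aldehyde `[O:3]=[CH:5]CC(F)F`. Its carbonyl carbon, C5, bears one hydrogen and a methylene group, and that methylene leads on to a carbon with two fluorine atoms and one hydrogen. You will notice that the fluorine atoms stand on the second carbon out from C5, and neither is attached to a reacting atom. O3 is the carbonyl oxygen, and C5 is its one neighbour.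

Which bonds change? Two bonds form. C2-C5 forms between the disubstituted ketene carbon and the aldehyde carbon. C7-O3 forms between the central ketene carbon and the aldehyde oxygen. C2-C7 drops to a single bond, and C5-O3 drops to a single bond. The terminal oxygen on C7 stays doubly bonded on both sides of the arrow.

What do you get? The product `CO[C@@:2]1(C)[C:7](=O)[O:3][C@H:5]1CC(F)F` has a new four-membered ring of C2, C7, O3 and C5. C2 is now a ring carbon bearing the methoxy and methyl groups, C7 is a ring carbonyl carbon, and C5 bears the hydrogen and the fluorinated chain. C2 and C5 are both drawn as stereocentres.

Both barriers are electronic energies in the gas phase, counted from the separated molecules, on geometries from B3LYP-D3(BJ)/def2-SVP. From B3LYP-D3(BJ)/def2-SVP to B3LYP-D3(BJ)/def2-TZVP this step's barrier goes from 12.9 kcal/mol to 17.8 kcal/mol: by +4.9 kcal/mol. That move has a median of +3.0 kcal/mol in its class (357 steps computed alike) and runs from +2.2 kcal/mol to +4.1 kcal/mol in eight of ten: this step lies over the upper end of that span. In eight of ten or more of these steps the class's median, added to the barrier at B3LYP-D3(BJ)/def2-SVP, gave the barrier at B3LYP-D3(BJ)/def2-TZVP to within 1.1 kcal/mol: on a next step of the class computed alike allow for that much. On this step itself 12.9 kcal/mol with the median added gives 15.9 kcal/mol, 1.9 kcal/mol from the 17.8 kcal/mol at B3LYP-D3(BJ)/def2-TZVP: outside that allowance.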